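In the drawing `COC(OC)/C(C)=[C:3]1/[CH2:8][C:6](=O)[O:5]1>>COC(OC)C(C)=[C:3]=[CH2:8].O=[C:6]=[O:5]`, C3 bears a double bond pointing out of the ring, C6 bears a carbonyl oxygen, and C8 bears two hydrogens. The step drawn here, read from left to right, is a loss of carbon dioxide from a 4-alkylidene beta-lactone to an allene. The starting molecule `COC(OC)/C(C)=[C:3]1/[CH2:8][C:6](=O)[O:5]1` has one four-membered ring, made of three carbons and one oxygen. C3 is bonded to C8 and O5, and C6 closes the ring between C8 and O5. The other end of the double bond from C3 is a carbon with a methyl group and a dimethoxymethyl group, whose own carbon holds two methoxy groups and one hydrogen. The product side has two separate molecules. One is the allene `[CH2:8]=[C:3]=C(C)C(OC)OC`, with C8 as its terminal methylene and C3 as its central carbon, while its third allene carbon has the methyl and dimethoxymethyl groups. The other is carbon dioxide `O=[C:6]=[O:5]`, made of C6, O5 and the carbonyl oxygen. C8-C6 breaks, and O5-C3 breaks. The product side has no bond between atoms that were apart in the reactant. Each of the two other ring bonds, C8-C3 and C6-O5, rises to a double bond. Each reaction energy is taken between the separate, relaxed molecules of the two sides; one set of geometries, optimised at B3LYP-D3(BJ)/def2-SVP, serves both levels; electronic energies in the gas phase are used throughout. At B3LYP-D3(BJ)/def2-SVP this step's reaction energy is 1.4 kcal/mol; at B3LYP-D3(BJ)/def2-TZVP it is -4.8 kcal/mol: the reaction energy shifts by -6.2 kcal/mol; the reaction energy's sign turns between the two levels. Within the class, over 60 counted steps, the shift has a median of -6.2 kcal/mol, eight of ten from -7.3 kcal/mol to -5.8 kcal/mol; this step is among those counted and lies inside that span. With a further step of this class in hand, its reaction energy at B3LYP-D3(BJ)/def2-SVP less 6.2 kcal/mol stands for the one at B3LYP-D3(BJ)/def2-TZVP, with a margin of 1.1 kcal/mol, that span's farthest reach from its median; such a margin covers the move from one level to the other and says nothing of the error left at the second. Worked on this step, 1.4 kcal/mol less 6.2 kcal/mol makes -4.8 kcal/mol: the value at B3LYP-D3(BJ)/def2-TZVP, to the tenth.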